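In `C[N-:2][N+:1]#[C:3]C(F)(F)F` the carbon C3 bears a trifluoromethyl group and is drawn with a triple bond to the positively charged N1; the negatively charged N2 next to it carries a methyl group. The second molecule, `CC(C)[C:9]#[CH:6]`, is a terminal alkyne: C9 holds an isopropyl group, C6 only a hydrogen. The product `CC(C)[c:9]1[c:3](C(F)(F)F)[n:1][n:2](C)[cH:6]1` is a ring of five atoms as drawn, in which the isopropyl group and the trifluoromethyl group stand on neighbouring carbons, and the methyl-bearing nitrogen is joined to the carbon that keeps its hydrogen.

Read from these drawings, two bonds form: C3-C9 is a new bond, and N2-C6 is a new bond as well. The triple bonds of the two reactants are no longer drawn as triple bonds in the product. At the saddle point the reacting atoms C3, N1, N2, C6 and C9 make up a ring of five atoms. All structures of this case, the saddle point and the minima on both sides of it, were optimised at B3LYP-D3(BJ)/def2-SVP; each further level enters as a single point on those structures.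

Two questions are then open. How high is the barrier at the level that supplied the structures, and what do the three other levels give for it? What does each of them give for the reaction energy?

As a convention for what comes next, energies are given in electronic energy at B3LYP-D3(BJ)/def2-SVP in the gas phase, unless something else is named, and a barrier is counted from the separated molecules. The calculation finds a barrier of 3.5 kcal/mol in electronic energy above the separated molecules at B3LYP-D3(BJ)/def2-SVP in the gas phase. With the levels taken one by one, the next entry is a barrier of 7.0 kcal/mol in electronic energy above the separated molecules at PBE0-D3(BJ)/def2-TZVP//B3LYP-D3(BJ)/def2-SVP in the gas phase. The third level yields a barrier of 8.5 kcal/mol in electronic energy above the separated molecules at ωB97M-V/def2-TZVP//B3LYP-D3(BJ)/def2-SVP in the gas phase. The fourth level returns a barrier of 8.4 kcal/mol in electronic energy above the separated molecules at ωB97X-D/6-311+G(d,p)//B3LYP-D3(BJ)/def2-SVP in the gas phase.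

The reaction energies are treated in the same order. The step comes out with a reaction energy of -116.5 kcal/mol in electronic energy between the separate, relaxed molecules of the two sides at B3LYP-D3(BJ)/def2-SVP in the gas phase. Then comes a reaction energy of -118.2 kcal/mol in electronic energy between the separate, relaxed molecules of the two sides at PBE0-D3(BJ)/def2-TZVP//B3LYP-D3(BJ)/def2-SVP in the gas phase. The third entry is a reaction energy of -116.6 kcal/mol in electronic energy between the separate, relaxed molecules of the two sides at ωB97M-V/def2-TZVP//B3LYP-D3(BJ)/def2-SVP in the gas phase. The series closes with a reaction energy of -117.6 kcal/mol in electronic energy between the separate, relaxed molecules of the two sides at ωB97X-D/6-311+G(d,p)//B3LYP-D3(BJ)/def2-SVP in the gas phase.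

There remain the shifts of the barrier against the level of the geometries. Going from B3LYP-D3(BJ)/def2-SVP to PBE0-D3(BJ)/def2-TZVP//B3LYP-D3(BJ)/def2-SVP, in electronic energy in the gas phase, raises the barrier, counted from the separated molecules, by 3.5 kcal/mol. Going from B3LYP-D3(BJ)/def2-SVP to ωB97M-V/def2-TZVP//B3LYP-D3(BJ)/def2-SVP, in electronic energy in the gas phase, raises the barrier, counted from the separated molecules, by 5.0 kcal/mol. For the remaining level, going from B3LYP-D3(BJ)/def2-SVP to ωB97X-D/6-311+G(d,p)//B3LYP-D3(BJ)/def2-SVP, in electronic energy in the gas phase, raises the barrier, counted from the separated molecules, by 4.8 kcal/mol.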